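I start with what is drawn: `c1c2c(ccc1)c(nn2-c1ccc([C@H](NC(C2(CC2)NC(=O)c2n[c:8](cnc2)[Cl:7])=O)C)c(F)c1)Cl.c1c[c:4]([O-:2])ccc1>>c1nc[c:8](nc1C(NC1(C(=O)N[C@H](C)c2c(F)cc(cc2)-n2nc(c3c2cccc3)Cl)CC1)=O)[O:2][c:4]1ccccc1.[Cl-:7]`. C8 carries Cl7 and belongs to a six-membered ring with two nitrogens. One of those nitrogens is bonded directly to C8. The other ring neighbour of C8 is a carbon with one hydrogen. That adjacent nitrogen is also bonded to the ring carbon that carries the amide carbonyl. The molecule has a second chlorine, on the fused ring system, and the drawing leaves it unchanged. On the other side, O2 is bonded to C4 of a benzene ring and bears the formal negative charge.

In kind, the step is an attack by an anion at an aromatic carbon that bears a halogen.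

I commit to the count: one bond forms and one breaks. C8-O2 is the new bond. C8-Cl7 is lost, and Cl7 leaves as an anion.

Three questions now. At the transition state, how long are these two bonds? How far has each one changed? Which partner has given charge to which?

Distances come next. My reference is a C8-Cl7 distance of 1.74 Å at the path's reactant end. Then I read lengths of 1.85 Å for C8-O2 and 1.78 Å for C8-Cl7 at the transition state. The third distance is a C8-O2 distance of 1.35 Å at the path's product end.

Next comes how far each bond has changed. Wiberg bond orders and charges come from GFN2-xTB. I read C8-O2 with a bond order of 0.42 at the transition state and C8-Cl7 with a bond order of 0.90. O2 has a second neighbour, C4, drawn single on both sides. For that bond I note C4-O2 with a bond order of 1.18.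

Now the charge. The phenoxide has given up charge at the transition state, and the substrate has taken up charge at the saddle point.

Only now do I ask how high the barrier is and where the step goes. I fix my terms: barriers count from the two partners' complex, as gas-phase free energy (low modes treated after Grimme, at 298 K and 1 atm), unless said otherwise. Behind both geometries and energies stands OrbMol v2 (a neural network potential). The calculation yields a 10.6 kcal/mol barrier. For the step as drawn, I take a reaction energy of -14.6 kcal/mol, between the path's two minima, the products staying together as one complex. The path was followed from a single initial conformer. The potential aims to copy ωB97M-V in def2-TZVPD. The energy of the saddle point was lowered by three tenths of a kcal/mol, a shift fitted to DFT on steps of this kind.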